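A: The forecaster's first thought was that the open chain should fold until its two end carbons meet. The starting material is `C=C(N)/C=C/N`, with labels `N[C:4](=[CH2:9])/[CH:6]=[CH:1]/N`. C1 carries one amino group and C4 the other, and C9 is the methylene end.

B: And the drawn product?

A: It is `N[C:4]1=[CH:6][C@H:1](N)[CH2:9]1`, a ring of four carbon atoms. C1-C9 forms. C4-C9 drops to a single bond, C4-C6 rises to a double bond, and C6-C1 drops to a single bond. C1 ends with four single bonds and keeps its amino group.

B: Where did the forecaster place the transition state along the path?

A: The forecaster reasoned that a small ring built at the cost of a conjugated chain should lie above the open form in energy. From that it expected a transition state lying toward the product side, with C1 and C9 already close to each other.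

B: And the height of the barrier?

A: The forecaster mistakenly thought the forward barrier should consist of the barrier of the reverse opening plus a large share of the reaction energy, when in fact the whole reaction energy must be added. It reasoned that the amino group on C4 would stay conjugated on both sides and would change little. The forecaster argued that the amino group on C1 would ease the loss of the C6-C1 double bond, but that it would give up its conjugation in the product. The forecaster concluded that this loss should push the product and the barrier upward.

B: Then to the calculation, geometry before energy. How close are the two ends at the saddle point?

A: The calculation gives C1-C9 measuring 2.15 Å at the transition state, and for the closed ring it gives C1-C9 measuring 1.59 Å at the product end of the path.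

B: What do the bond orders say? State the convention.

A: Here by bond order is meant the Wiberg bond order in the IAO basis, by charge the IAO charge, at B3LYP-D3(BJ)/def2-SVP. The calculation gives C1-C9 with a bond order of 0.52 at the transition state, and C1-C9 has covered 52% of the way to its product bond order. The other three bonds of the ring appear as C4-C9 with a bond order of 1.25, C4-C6 with a bond order of 1.50 and C6-C1 with a bond order of 1.22. As for the course of the path, along the path the bonds change in one stage.

B: Now the energies.

A: For those, energies are given in electronic energy at ωB97M-V/def2-TZVP//B3LYP-D3(BJ)/def2-SVP in the gas phase, unless something else is named, and a barrier is counted from the minimum at the reactant end of the path. The calculation gives a barrier of 33.4 kcal/mol in electronic energy above the minimum at the reactant end of the path at ωB97M-V/def2-TZVP//B3LYP-D3(BJ)/def2-SVP in the gas phase. For the whole step it gives a reaction energy of 8.7 kcal/mol in electronic energy between the minima at the two ends of the path at ωB97M-V/def2-TZVP//B3LYP-D3(BJ)/def2-SVP in the gas phase.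

B: Then the verdicts, item by item. The distance?

A: On the distance, the blind forecast of 2.15 Å for C1-C9 at the transition state came out exactly right, which counts as a hit.

B: The position of the transition state?

A: On that point, the blind forecast that the transition state would be late does not hold: the transition state is central.

B: And the barrier?

A: On the barrier, the blind forecast of 39.0 kcal/mol for the barrier in electronic energy above the minimum at the reactant end of the path at ωB97M-V/def2-TZVP//B3LYP-D3(BJ)/def2-SVP in the gas phase came out 5.6 kcal/mol too high.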